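`Clc1ccc([CH:8]=[N+:7]=[N-:5])cc1.c1coc(C[C:1]#[CH:2])n1`

Start with the ring of atoms in which the bonds change: five of them, C8, N7 and N5 from the diazo compound, C1 and C2 from the alkyne. The whole reaction as drawn: `Clc1ccc([CH:8]=[N+:7]=[N-:5])cc1.c1coc(C[C:1]#[CH:2])n1>>Clc1ccc([C@H:8]2[N:7]=[N:5][CH:2]=[C:1]2Cc2ncco2)cc1`. The step drawn here, read from left to right, is a 1,3-dipolar cycloaddition of a diazo compound to an alkyne.

Reading the left side, atom by atom. C8 carries a hydrogen and the para-chlorophenyl group, and it is doubly bonded to N7. N7 holds the positive formal charge, N5 the negative one. C2 is the terminal alkyne carbon with its hydrogen. C1 carries the methylene group that links the alkyne to the other ring.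

Now the right side. Two bonds form, C8-C1 and N5-C2, and the new ring reads C8, N7, N5, C2, C1 all the way round. It has double bonds between N7 and N5 and between C2 and C1. C8-N7 drops to a single bond. C1-C2 is triple on the left and double on the right. C8 now holds its hydrogen, the aryl group, N7 and C1, and it is drawn as a stereocentre.

Conventions for these notes, so I can trust them later: what follows is electronic energy at B3LYP-D3(BJ)/def2-SVP in the gas phase, with each barrier counted from the complex of the two partners, wherever nothing else is named. Also, the charges are IAO charges and the bond orders are of Wiberg's kind, in the IAO basis.

The bonds to look at are C8-C1 and N5-C2. Once 2% of the stretch of the path in which the bonds change lies behind, the electronic energy at B3LYP-D3(BJ)/def2-SVP in the gas phase has come to 9.8 kcal/mol above the complex of the two partners; C8-C1 measures 2.62 Å (bond order 0.06), N5-C2 measures 2.55 Å (0.06).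

Where does the transition state lie on the way? 33% of the stretch of the path in which the bonds change lies before the transition state.

And what do C8-C1 and N5-C2 look like at that spot? Once 33% of the stretch of the path in which the bonds change lies behind, the electronic energy at B3LYP-D3(BJ)/def2-SVP in the gas phase has come to 18.1 kcal/mol above the complex of the two partners; C8-C1 measures 2.26 Å (bond order 0.29), N5-C2 measures 2.25 Å (0.29).

How high is the climb to that transition state? The climb comes out as a barrier of 18.1 kcal/mol at B3LYP-D3(BJ)/def2-SVP in the gas phase, in electronic energy, above the complex of the two partners. Right beside it goes a barrier of 20.4 kcal/mol at ωB97M-V/def2-TZVP//B3LYP-D3(BJ)/def2-SVP in the gas phase, in electronic energy, above the complex of the two partners.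

How far have the bond changes come at the transition state? Judged by how far the bond changes have come at the transition state, 27% on average (under 40% early, over 60% late), the transition state is early; the per cent of the stretch says where it lies on the way, which is another measure.

For the shape of the path, along the path the bonds change in one stage.

Back to the new ring, and to C8-C1 and N5-C2 once more. Once 99% of the stretch of the path in which the bonds change lies behind, the electronic energy at B3LYP-D3(BJ)/def2-SVP in the gas phase has come to 37.0 kcal/mol below the complex of the two partners; C8-C1 measures 1.55 Å (bond order 0.96), N5-C2 measures 1.55 Å (1.02).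

Mind the gap: the point at 99% of that stretch is not the path's end: its energy stands 6.9 kcal/mol above the minimum at the product end of the path.

The step as a whole carries a -43.9 kcal/mol reaction energy at B3LYP-D3(BJ)/def2-SVP in the gas phase, in electronic energy, between the minima at the two ends of the path.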